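A: Here is the step as drawn: `c1c(ccc(c1)F)CN(c1[c:4]c(N(C(c2ccccc2)=O)C[CH:7]=[CH2:6])ncn1)C>>N(c1[c:4]2[CH2:6][CH:7]CN(C(=O)c3ccccc3)c2ncn1)(Cc1ccc(cc1)F)C`. C4 is the radical carbon of the pyrimidine ring. One ring neighbour of C4 carries an amino nitrogen with methyl and fluorobenzyl groups. The other ring neighbour carries the amide nitrogen, which bears the benzoyl group and the allyl group.

B: And the alkene of that allyl group?

A: C6 is its terminal methylene. C7 is the inner carbon, joined through a methylene to the amide nitrogen.

B: Which bonds change, then?

A: C6-C4 forms. C6-C7 falls to a single bond, and in the product C7 carries the radical. The amide nitrogen becomes a member of the new ring, with the benzoyl group on it.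

B: So how do you class it?

A: Read left to right, the step is a six-membered ring closure by an aryl radical on an allyl group.

B: What do the two bonds look like at the saddle point? And what is the alkene bond in the reactant, for comparison?

A: The reactant has C6-C7 at 1.32 Å in the path's first minimum. The transition state shows C6-C4 measuring 2.27 Å at the saddle point and a C6-C7 distance of 1.35 Å at the saddle.

B: And in the product?

A: The optimised product has a C6-C4 length of 1.51 Å at the path's end and a C6-C7 distance of 1.49 Å at the product end of the path.

B: How high is the barrier, and where does the product lie in energy?

A: As for energies, gas-phase free energy (low modes after Grimme, at 298 K and 1 atm) is meant, counted from the path's first minimum. Energies and structures were obtained with OrbMol v2, which is a neural network potential. For this ring closure the computation gives a barrier of 7.1 kcal/mol. The product lies at a reaction energy of -30.7 kcal/mol, between the path's two minima. The barrier belongs to one starting conformer. The potential approximates ωB97M-V in def2-TZVPD.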